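In `Cl[C:7]#[N+:9][O-:1]` a chlorine sits on C7, and C7 is triple-bonded to N9, which carries O1 as its terminal oxygen. N9 bears the formal positive charge and O1 the formal negative charge. In `CC(=O)O[C:2]1=[CH:4]CCCC1` the double bond joins C2 and C4 inside a six-membered ring. C2 carries the acetoxy group through its ester oxygen, and C4 carries one hydrogen.

Either end of the chain C7, N9, O1 can bond to either end of the double bond, and this opens a fork. On the acetoxy-bearing carbon at oxygen path, `Cl[C:7]#[N+:9][O-:1].CC(=O)O[C:2]1=[CH:4]CCCC1>>CC(=O)O[C@:2]12CCCC[C@H:4]1[C:7](Cl)=[N:9][O:1]2`, C7-C4 forms and O1-C2 forms. On the acetoxy-bearing carbon at carbon path, `Cl[C:7]#[N+:9][O-:1].CC(=O)O[C:2]1=[CH:4]CCCC1>>CC(=O)O[C@:2]12CCCC[C@H:4]1[O:1][N:9]=[C:7]2Cl`, C7-C2 forms and O1-C4 forms. Either way two new bonds close a five-membered ring fused to the six-membered one, C2-C4 drops to a single bond, and C7-N9 drops from a triple to a double bond. In `CC(=O)O[C@:2]12CCCC[C@H:4]1[C:7](Cl)=[N:9][O:1]2` O1 is bonded to the acetoxy-bearing C2, and the chlorine-bearing C7 is bonded to C4. In `CC(=O)O[C@]12CCCC[C@H]1ON=C2Cl` these partners are exchanged.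

The forecaster reasoned that the acetoxy oxygen would push electron density onto C4. It reasoned that C2 would be the electrophilic end of the double bond. The forecaster thought that C7 would be the accepting end of the dipole and that the chlorine would strengthen this. It thought that O1 would be the nucleophilic end. The forecaster expected that this matching would pair C4 with C7 and O1 with C2. It reasoned that joining the chlorine-bearing C7 to the substituted C2 would work against both new bonds. The forecaster expected that the acetoxy-bearing carbon at oxygen path would have the lower barrier. The forecaster guessed a size for the gap as well.

Unless something else is named, an energy here is an electronic energy at ωB97M-V/def2-TZVP on geometries from B3LYP-D3(BJ)/def2-SVP in the gas phase, and a barrier is counted from the separated molecules. The blind forecast that the acetoxy-bearing carbon at oxygen path would have the lower barrier holds: the barrier in electronic energy above the separated molecules at ωB97M-V/def2-TZVP//B3LYP-D3(BJ)/def2-SVP in the gas phase on the acetoxy-bearing carbon at carbon path, 12.5 kcal/mol, is higher than that on the acetoxy-bearing carbon at oxygen path, 10.1 kcal/mol. As to the size of the separation, the blind forecast of 4.0 kcal/mol for the gap by which the acetoxy-bearing carbon at oxygen path would lie below the other, both barriers taken in electronic energy above the separated molecules at ωB97M-V/def2-TZVP//B3LYP-D3(BJ)/def2-SVP in the gas phase, came out 1.6 kcal/mol too large, which counts as a hit.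

The structures at the two saddle points come next. On each path the reacting atoms form a ring of five atoms at the transition state. The bond orders are of Wiberg's kind, in the IAO basis, at B3LYP-D3(BJ)/def2-SVP. One pair of new bonds stands at 2.22 Å for C7-C4 and 2.52 Å for O1-C2 at the transition state of the acetoxy-bearing carbon at oxygen path. There, the two forming bonds have made 21% of their change in bond order on average. The rival pair stands at 2.26 Å for C7-C2 and 2.39 Å for O1-C4 at the transition state of the acetoxy-bearing carbon at carbon path, and the two forming bonds have made 24% of their change in bond order on average.

Set side by side, the barrier in electronic energy above the separated molecules at ωB97M-V/def2-TZVP//B3LYP-D3(BJ)/def2-SVP in the gas phase of the acetoxy-bearing carbon at carbon path lies 2.4 kcal/mol above that of the acetoxy-bearing carbon at oxygen path. The acetoxy-bearing carbon at oxygen path is favoured over the acetoxy-bearing carbon at carbon path, of the paths computed.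

What separates the two saddle points? For the share of bond change, the mean share of their change in bond order that the two forming bonds have made at the transition state of the acetoxy-bearing carbon at oxygen path, 21%, and that at the transition state of the acetoxy-bearing carbon at carbon path, 24%, are about the same. Synchronicity is a separate question: the synchronicity at the transition state of the acetoxy-bearing carbon at carbon path, 0.89, is larger than that at the transition state of the acetoxy-bearing carbon at oxygen path, 0.75. Regarding position along the path, the transition state is early in both paths. The two fused products come next, and the reaction energy in electronic energy between the separate, relaxed molecules of the two sides at ωB97M-V/def2-TZVP//B3LYP-D3(BJ)/def2-SVP in the gas phase on the acetoxy-bearing carbon at carbon path, -60.0 kcal/mol, is higher than that on the acetoxy-bearing carbon at oxygen path, -65.5 kcal/mol. The pair of barriers also exists for the method that supplied the geometries: the barrier in electronic energy above the separated molecules at B3LYP-D3(BJ)/def2-SVP in the gas phase on the acetoxy-bearing carbon at oxygen path, 3.5 kcal/mol, is lower than that on the acetoxy-bearing carbon at carbon path, 7.8 kcal/mol.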